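Let me begin with what the forecaster could see: the structures, the bonds that change, the level, the medium and what was asked. What it could not see was any number of the calculation. You get the same view now. Here is the step: `N#Cc1cccc([C:9]2=[C:2](C(F)(F)F)[CH2:7][S:8](=O)(=O)[CH2:6]2)c1>>N#Cc1cccc([C:9]([C:2](C(F)(F)F)=[CH2:7])=[CH2:6])c1.O=[S:8]=O`.

The step drawn here, read from left to right, is a cheletropic loss of sulfur dioxide from a 3-sulfolene to a diene.

Read the left side with me. What ring do you see? It is a five-membered ring of S8, C7, C2, C9 and C6, and the sulfur carries two oxygens. C9 and C2 share the ring double bond. C9 bears the cyanophenyl group, C2 bears the trifluoromethyl group, and C6 and C7 are methylene carbons bonded to sulfur. On the right stand the diene and sulfur dioxide. As drawn, C7-S8 breaks, C6-S8 breaks, C7-C2 rises to a double bond, C9-C6 rises to a double bond, and C2-C9 drops to a single bond.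

What did the forecaster make of this? It reasoned that both carbon-sulfur bonds would break in the same event. The forecaster thought the barrier would be paid almost entirely by stretching those two bonds. It judged the influence of both groups to be indirect. The forecaster reasoned that the trifluoromethyl group would slightly destabilise the pi density developing at C2-C7. It expected this to push the barrier a little above that of an unsubstituted sulfolene. The forecaster expected C6-S8 to be the longer of the two breaking bonds, since the cyanophenyl group could conjugate with the double bond developing at C9-C6. It reasoned that the difference between the two bonds should stay modest, because a strongly asymmetric path would forfeit the orbital match. The forecaster expected a transition state around the middle of the path, for a step it judged only mildly endothermic.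

So what does the calculation give? Energies need a convention: the level is ωB97M-V/def2-TZVP//B3LYP-D3(BJ)/def2-SVP in the gas phase and the energies are given in electronic energy with zero-point energy, unless something else is named; a barrier is counted from the reactant at its lowest located minimum. How high is the climb? Keeping the structures of the saddle point and of the minima on both sides as B3LYP-D3(BJ)/def2-SVP gave them, the barrier in electronic energy with zero-point energy above the reactant at its lowest located minimum in the gas phase is 17.6 kcal/mol at B3LYP-D3(BJ)/def2-SVP, 27.9 kcal/mol at M06-2X/6-31G(d), 31.4 kcal/mol at PBE0-D3(BJ)/def2-TZVP, 27.9 kcal/mol at ωB97X-D/6-311+G(d,p) and 31.7 kcal/mol at ωB97M-V/def2-TZVP. The blind forecast of 34.0 kcal/mol for the barrier in electronic energy with zero-point energy above the reactant at its lowest located minimum at ωB97M-V/def2-TZVP//B3LYP-D3(BJ)/def2-SVP in the gas phase was 2.3 kcal/mol too high.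

Across the whole step the calculation has a reaction energy in electronic energy with zero-point energy between the separate, relaxed molecules of the two sides at ωB97M-V/def2-TZVP//B3LYP-D3(BJ)/def2-SVP in the gas phase that comes to 12.3 kcal/mol. The path has a single stage.

Now the geometry. How long are the two breaking bonds? The calculation has C7-S8 at 1.84 Å at the reactant end of the path, then C7-S8 at 2.43 Å at the transition state. The forecast of 2.30 Å for C7-S8 was 0.13 Å too short, which counts as a hit. Its partner comes with C6-S8 at 1.83 Å at the reactant end of the path, then C6-S8 at 2.20 Å at the transition state. The forecast of 2.38 Å for C6-S8 was 0.18 Å too long. Set side by side, C6-S8 at the transition state, 2.20 Å, is shorter than C7-S8, 2.43 Å. The forecaster's guess that C6-S8 would be the longer of the two did not hold.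

Next, the electrons. By bond order is meant the Wiberg bond order in the IAO basis, by charge the IAO charge, at B3LYP-D3(BJ)/def2-SVP. What about sulfur? The path has a charge of 1.93 e on S8 at the reactant end of the path, then a charge of 1.53 e on S8 at the transition state. One methylene carbon has a charge of -0.45 e on C7 at the reactant end of the path, then a charge of -0.30 e on C7 at the transition state. The other has a charge of -0.44 e on C6 at the reactant end of the path, then a charge of -0.34 e on C6 at the transition state.

The carbon frame shows a bond order of 1.42 for C7-C2, a bond order of 1.33 for C9-C6 and a bond order of 1.40 for C2-C9. The breaking bonds show a bond order of 0.29 for C7-S8 and a bond order of 0.41 for C6-S8. How far have they come? C7-S8 has covered 61% of the way to its product bond order, and C6-S8 has covered 47% of the way to its product bond order. On average the two breaking bonds stand at 54% of their change in bond order. The step as a whole shows a synchronicity of 0.87 at the transition state. As to the position along the path, the blind forecast that the transition state would be central holds: the saddle point is central.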